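`FC(F)(F)[CH2:11]/[C:2](c1ccccc1)=[CH:8]\[CH:9]=[CH:7]/[CH:4]=[CH2:5]`

In the reactant, C11 is a saturated carbon that carries the trifluoromethyl group and H11. Its neighbour C2 bears a phenyl ring, and from C2 an open chain runs through C8, C9, C7 and C4 to the methylene end C5, with double bonds at C2-C8, C9-C7 and C4-C5. The step as drawn is `FC(F)(F)[CH2:11]/[C:2](c1ccccc1)=[CH:8]\[CH:9]=[CH:7]/[CH:4]=[CH2:5]>>FC(F)(F)\[CH:11]=[C:2](c1ccccc1)/[CH:8]=[CH:9]\[CH:7]=[CH:4]/[CH3:5]`.

As drawn, from left to right, this step is a [1,7]-sigmatropic hydrogen shift.

In the same step the H11-C11 bond breaks and the H11-C5 bond forms. C11-C2, C8-C9 and C7-C4 each rise to a double bond, and C2-C8, C9-C7 and C4-C5 each drop to a single bond.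

From the structures one would expect H11 to travel across a coiled triene in one delocalised, helical transition state. The forecaster reasoned that the chain could coil easily. It reasoned that the phenyl ring on C2 should stabilise that transition state somewhat. The forecaster judged that the trifluoromethyl group on C11 should have a small influence on the barrier. The forecaster reasoned that the more substituted internal double bond of the product should favour that side. It expected a trifluoromethyl group on an alkene carbon to be mildly unfavourable. The forecaster concluded that the step should run downhill.

For what follows, barriers are counted from the reactant at its lowest located minimum; unless something else is named they are given in electronic energy, in the gas phase, at ωB97M-V/def2-TZVP//B3LYP-D3(BJ)/def2-SVP. The calculation gives a barrier of 33.2 kcal/mol in electronic energy above the reactant at its lowest located minimum at ωB97M-V/def2-TZVP//B3LYP-D3(BJ)/def2-SVP in the gas phase. The blind forecast of 22.0 kcal/mol for the barrier in electronic energy above the reactant at its lowest located minimum at ωB97M-V/def2-TZVP//B3LYP-D3(BJ)/def2-SVP in the gas phase was 11.2 kcal/mol too low.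

The numbers that come next belong to the same saddle point, and the kind of energy is what varies. With zero-point energy included, the climb comes out as a barrier of 30.4 kcal/mol in electronic energy with zero-point energy above the reactant at its lowest located minimum at ωB97M-V/def2-TZVP//B3LYP-D3(BJ)/def2-SVP in the gas phase. Enthalpy brings a barrier of 29.5 kcal/mol in enthalpy above the reactant at its lowest located minimum at ωB97M-V/def2-TZVP//B3LYP-D3(BJ)/def2-SVP in the gas phase. The harmonic treatment of free energy yields a barrier of 32.4 kcal/mol in free energy (harmonic, 1 atm) above the reactant at its lowest located minimum at ωB97M-V/def2-TZVP//B3LYP-D3(BJ)/def2-SVP in the gas phase.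

The treatment of low modes after Grimme gives each vibration an entropy between that of a harmonic oscillator and that of a free rotor, the softer the vibration the closer to the rotor, while zero-point energy and enthalpy stay harmonic. Free energy treated in this way stands at a barrier of 31.6 kcal/mol in free energy (low modes after Grimme, 1 atm) above the reactant at its lowest located minimum at ωB97M-V/def2-TZVP//B3LYP-D3(BJ)/def2-SVP in the gas phase. On the other standard state, the two treatments give a barrier of 32.4 kcal/mol in free energy (harmonic, 1 M) above the reactant at its lowest located minimum at ωB97M-V/def2-TZVP//B3LYP-D3(BJ)/def2-SVP in the gas phase and a barrier of 31.6 kcal/mol in free energy (low modes after Grimme, 1 M) above the reactant at its lowest located minimum at ωB97M-V/def2-TZVP//B3LYP-D3(BJ)/def2-SVP in the gas phase.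

The count also has a second starting point, and from there the climb is a barrier of 26.6 kcal/mol in electronic energy above the minimum at the reactant end of the path at ωB97M-V/def2-TZVP//B3LYP-D3(BJ)/def2-SVP in the gas phase.

The step closes with a reaction energy in electronic energy between the separate, relaxed molecules of the two sides at ωB97M-V/def2-TZVP//B3LYP-D3(BJ)/def2-SVP in the gas phase that comes to 3.8 kcal/mol. The blind forecast of -4.0 kcal/mol for the reaction energy in electronic energy between the separate, relaxed molecules of the two sides at ωB97M-V/def2-TZVP//B3LYP-D3(BJ)/def2-SVP in the gas phase was 7.8 kcal/mol too low. The path itself has a reaction energy in electronic energy between the minima at the two ends of the path at ωB97M-V/def2-TZVP//B3LYP-D3(BJ)/def2-SVP in the gas phase that comes to 0.7 kcal/mol. It also has a reaction energy in electronic energy between the minima at the two ends of the path at B3LYP-D3(BJ)/def2-SVP in the gas phase that comes to 0.9 kcal/mol.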